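`CC[N+:1](=[CH2:7])[O-:3].C/[N:2]=[CH:6]/CC(F)F`

The bonds to be made are C7-N2 and O3-C6, in the reaction `CC[N+:1](=[CH2:7])[O-:3].C/[N:2]=[CH:6]/CC(F)F>>CC[N:1]1[CH2:7][N:2](C)[C@H:6](CC(F)F)[O:3]1`. C7-N1 drops to a single bond, and N2-C6 drops to a single bond. The step drawn here, read from left to right, is a 1,3-dipolar cycloaddition of a nitrone to an imine.

C7 and O3 are the two ends of the nitrone, with N1 between them and an ethyl group on N1. N2 and C6 are the atoms of the imine double bond: N2 carries a methyl group and C6 a difluoroethyl group. The product ring holds five atoms: N1, C7, N2, C6 and O3.

How high is the saddle point between these two ends? Barriers are counted from the separated molecules; unless something else is named they are given in electronic energy, in the gas phase, at ωB97M-V/def2-TZVP//B3LYP-D3(BJ)/def2-SVP. On that footing the calculation gives a 13.8 kcal/mol barrier in electronic energy above the separated molecules at ωB97M-V/def2-TZVP//B3LYP-D3(BJ)/def2-SVP in the gas phase.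

What does the kind of energy do to this figure? Zero-point energy is the first question, and here the saddle point has a 15.6 kcal/mol barrier in electronic energy with zero-point energy above the separated molecules at ωB97M-V/def2-TZVP//B3LYP-D3(BJ)/def2-SVP in the gas phase. Enthalpy comes next, with a 14.9 kcal/mol barrier in enthalpy above the separated molecules at ωB97M-V/def2-TZVP//B3LYP-D3(BJ)/def2-SVP in the gas phase.

And free energy? The harmonic treatment brings a 28.9 kcal/mol barrier in free energy (harmonic, 1 atm) above the separated molecules at ωB97M-V/def2-TZVP//B3LYP-D3(BJ)/def2-SVP in the gas phase.

What happens when the soft vibrations are treated differently? The treatment of low modes after Grimme places the entropy of each vibration between that of a harmonic oscillator and that of a free rotor, the softer vibrations lying closer to the rotor, while zero-point energy and enthalpy stay harmonic. With this treatment the computed figure is a 29.5 kcal/mol barrier in free energy (low modes after Grimme, 1 atm) above the separated molecules at ωB97M-V/def2-TZVP//B3LYP-D3(BJ)/def2-SVP in the gas phase.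

What remains is the standard state. Changing it brings a 27.6 kcal/mol barrier in free energy (low modes after Grimme, 1 M) above the separated molecules at ωB97M-V/def2-TZVP//B3LYP-D3(BJ)/def2-SVP in the gas phase. The harmonic counterpart is a 27.0 kcal/mol barrier in free energy (harmonic, 1 M) above the separated molecules at ωB97M-V/def2-TZVP//B3LYP-D3(BJ)/def2-SVP in the gas phase.

From where is the barrier counted? Up to here, every count has started at the separated molecules. The two partners also form a complex, and this gives the count a second starting point. From that complex the calculation gives a 20.7 kcal/mol barrier in electronic energy above the complex of the two partners at ωB97M-V/def2-TZVP//B3LYP-D3(BJ)/def2-SVP in the gas phase. The same zero carries a 23.3 kcal/mol barrier in free energy (low modes after Grimme, 1 M) above the complex of the two partners at ωB97M-V/def2-TZVP//B3LYP-D3(BJ)/def2-SVP in the gas phase.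

How far apart do the two zeros lie? Counted from the complex of the two partners the barrier in electronic energy at B3LYP-D3(BJ)/def2-SVP in the gas phase is 10.5 kcal/mol higher than counted from the separated molecules. Keep basis-set superposition in mind: with a double-zeta basis, partners that sit close use each other's basis functions, so the complex and the saddle point both come out a few kcal/mol too low relative to the separated molecules.

Where does the step lead? It ends at the ring `CCN1CN(C)[C@H](CC(F)F)O1`. The step has a -13.9 kcal/mol reaction energy in electronic energy between the minima at the two ends of the path at B3LYP-D3(BJ)/def2-SVP in the gas phase. The same step has a -20.1 kcal/mol reaction energy in electronic energy between the minima at the two ends of the path at ωB97M-V/def2-TZVP//B3LYP-D3(BJ)/def2-SVP in the gas phase. This step's numbers are for its exo transition state.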